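A: In `C[C:6]1=[C:2](c2ccc(Br)cc2)[CH2:3][C:5](=[O:1])[CH2:9]1>>C[C:6]([C:2](c1ccc(Br)cc1)=[CH2:3])=[CH2:9].[C-:5]#[O+:1]` the bonds to settle are C3-C5 and C9-C5: both break, and no bond forms at all.

B: What does that leave of the ring?

A: Start from `C[C:6]1=[C:2](c2ccc(Br)cc2)[CH2:3][C:5](=[O:1])[CH2:9]1`, a five-membered ring of C6, C2, C3, C5 and C9. C5 is the ketone carbon, double-bonded to O1 and joined in the ring to the methylene carbons C3 and C9. The ring's carbon-carbon double bond lies between C2 and C6. C6 bears the methyl group and C2 bears the bromophenyl ring, with the bromine para to the bond that links that ring to C2.

B: Take C5 away from C3 and C9. What becomes of those two methylene carbons?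

A: Each pairs up with its neighbour in the old ring. C3-C2 rises to a double bond, C6-C9 rises to a double bond, and C2-C6 drops to a single bond.

B: That gives the diene `[CH2:9]=[C:6](C)[C:2](=[CH2:3])c1ccc(Br)cc1`, a chain of four carbons running C9, C6, C2, C3, with a methylene end at C3 and another at C9. The methyl group stays on C6 and the bromophenyl ring stays on C2.

A: Yes, and neither group has a bond that changes. C5 and O1 leave as `[C-:5]#[O+:1]`, carbon monoxide, drawn with a formal negative charge on C5 and a formal positive charge on O1. C5-O1 is a double bond in the ketone and a triple bond as drawn in the product.

B: So one ring opens into two molecules. What does it cost to reach the saddle point on the way there?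

A: Energies are electronic, at B3LYP-D3(BJ)/def2-SVP; the barrier is counted from the minimum at the reactant end of the path; each number in a solvent rests on single points at the gas-phase geometries and is set against the gas phase; 0.5 kcal/mol or less counts as about the same. The calculation finds a barrier of 56.1 kcal/mol in the gas phase for the departure of C5 and O1 from the ring.

B: This is the saddle point between `C[C:6]1=[C:2](c2ccc(Br)cc2)[CH2:3][C:5](=[O:1])[CH2:9]1` and the two products, with C3-C5 and C9-C5 as the bonds that break.

A: For acetonitrile, the conductor-like model raises the barrier by 2.5 kcal/mol; SMD raises it by 4.6 kcal/mol.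

B: For toluene, the conductor-like model raises the barrier by 1.4 kcal/mol; SMD raises it by 3.6 kcal/mol.

A: In the conductor-like model the barrier comes out 1.1 kcal/mol higher in acetonitrile than in toluene.

B: Which atoms take part in the step?

A: By charge is meant the IAO charge. As drawn, the labelled atoms are the ring carbons C2, C3, C5, C6 and C9 and the ketone oxygen O1, and at them C3-C5 and C9-C5 break, C3-C2 and C6-C9 rise to double bonds, C2-C6 drops to a single bond, and C5-O1 goes from a double to a triple bond.

B: Signs aside, the labelled atoms bear 0.40 e less charge at the transition state than at the reactant end of the path.

A: Of every 100 steps computed alike whose labelled atoms bear over 0.10 e less charge, signs aside, at the transition state, acetonitrile in the conductor-like model lowers the barrier in 31, leaves it about the same in 35 and raises it in 34: this step is one of the 34 with the higher barrier; in SMD acetonitrile raises this step's barrier.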